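What has to be known before any energy can be trusted? To begin with, what stands on the reacting atoms. The step as drawn is `O=[S:5]1CCC1.N#Cc1cccc([C:6](=[O:7])[O:3][OH:1])c1>>O=[S:5]1(=[O:1])CCC1.N#Cc1cccc([C:6]([OH:7])=[O:3])c1`. The ring of `O=[S:5]1CCC1` holds four atoms, one sulfur and three carbons. On the left, S5 carries an oxygen and two ring carbons. In the other molecule, O1 carries H1 and is bonded to O3, and O3 is bonded to C6. C6 carries the double-bonded O7 and a benzene ring, and a cyano group stands on that ring meta to C6.

Which bonds must change? S5-O1 forms and H1-O7 forms, while O1-O3 breaks and O1-H1 breaks. In the same step, C6-O7 drops to a single bond and O3-C6 rises to a double bond.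

As drawn, from left to right, this step is an oxidation of a sulfoxide to a sulfone by a peracid. The barrier is computed for the neutral sulfoxide and the neutral peracid in the gas phase, so it gives no rate, and this step alone does not show how a sulfoxide compares with its sulfide.

What stays open is how high the barrier stands, and what the word barrier means here. One saddle point can carry several numbers, all of them correct. Which kind of energy is being quoted, and counted from where? One convention comes ahead of any value: unless the sentence names something else, read every energy as electronic energy at ωB97M-V/def2-TZVP on geometries from B3LYP-D3(BJ)/def2-SVP in the gas phase and every barrier as measured from the separated molecules.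

On that footing, the calculation finds a 15.5 kcal/mol barrier at ωB97M-V/def2-TZVP//B3LYP-D3(BJ)/def2-SVP in the gas phase, in electronic energy, above the separated molecules. Does the zero-point term move this number? With that term, the saddle point carries a 15.5 kcal/mol barrier at ωB97M-V/def2-TZVP//B3LYP-D3(BJ)/def2-SVP in the gas phase, in electronic energy with zero-point energy, above the separated molecules. What of the enthalpy? The same saddle point has a 15.6 kcal/mol barrier at ωB97M-V/def2-TZVP//B3LYP-D3(BJ)/def2-SVP in the gas phase, in enthalpy, above the separated molecules.

The next quantity needs a definition. The free energy of activation is the free energy of the saddle point minus that of the starting molecules, each taken with its enthalpy and entropy terms at a stated temperature and standard state.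

How high is that quantity here? With harmonic modes, the saddle point stands at a 26.3 kcal/mol barrier at ωB97M-V/def2-TZVP//B3LYP-D3(BJ)/def2-SVP in the gas phase, in free energy (harmonic, 1 atm), above the separated molecules. The low modes can be handled another way, and what does that do? Handled that way, they yield a 28.3 kcal/mol barrier at ωB97M-V/def2-TZVP//B3LYP-D3(BJ)/def2-SVP in the gas phase, in free energy (low modes after Grimme, 1 atm), above the separated molecules.

One choice is still unexamined, the standard state. With the other standard state, the harmonic modes yield a 24.4 kcal/mol barrier at ωB97M-V/def2-TZVP//B3LYP-D3(BJ)/def2-SVP in the gas phase, in free energy (harmonic, 1 M), above the separated molecules. The low-mode treatment, with that same standard state, yields a 26.4 kcal/mol barrier at ωB97M-V/def2-TZVP//B3LYP-D3(BJ)/def2-SVP in the gas phase, in free energy (low modes after Grimme, 1 M), above the separated molecules.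

Where does the step lead? The step shows a -64.1 kcal/mol reaction energy at B3LYP-D3(BJ)/def2-SVP in the gas phase, in electronic energy, between the minima at the two ends of the path. It also carries a -79.6 kcal/mol reaction energy at ωB97M-V/def2-TZVP//B3LYP-D3(BJ)/def2-SVP in the gas phase, in electronic energy, between the minima at the two ends of the path.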